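`C/[CH:5]=[CH:3]/[CH:7]=[CH2:8].FC(F)[CH:4]=[O:6]`

One group differs between the two reactions: the carbonyl carbon C4 of the aldehyde carries a difluoromethyl group in one member and a 2-chlorophenyl group in the other. The diene `C=C/C=C/C` meets the aldehyde `O=CC(F)F` in the difluoromethyl member and `O=Cc1ccccc1Cl` in the 2-chlorophenyl member. With labels, the difluoromethyl reaction is `C/[CH:5]=[CH:3]/[CH:7]=[CH2:8].FC(F)[CH:4]=[O:6]>>C[C@@H:5]1[CH:3]=[CH:7][CH2:8][C@@H:4](C(F)F)[O:6]1`. Two bonds form in the same step, C8-C4 and C5-O6, and a ring of six atoms closes. C4-O6, C5-C3 and C7-C8 drop to single bonds, and C7-C3 rises to a double bond. C4 gains a bond, and the changed group stands directly on it.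

What does this change do to the barrier? Unless something else is named, barriers are counted from the separated molecules and given in electronic energy, in the gas phase, at ωB97M-V/def2-TZVP//B3LYP-D3(BJ)/def2-SVP. With the two aldehydes side by side, going from the 2-chlorophenyl member to the difluoromethyl member lowers the barrier in electronic energy above the separated molecules at ωB97M-V/def2-TZVP//B3LYP-D3(BJ)/def2-SVP in the gas phase by 5.6 kcal/mol, from 22.0 kcal/mol to 16.4 kcal/mol.

What do the transition states look like? At each one the reacting atoms form a ring of six atoms, and the shape is exo for the difluoromethyl member and exo for the 2-chlorophenyl member. By bond order is meant the Wiberg bond order in the IAO basis, at B3LYP-D3(BJ)/def2-SVP.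

How far has C8-C4, the new bond on the carbon that carries the group, come in each member? The two members are about the same in the mean share of their change in bond order that the two forming bonds have made and the share of its change in bond order that C8-C4 has made, all at the transition state.

How far has the other new bond, C5-O6, come? The share of its change in bond order that C5-O6 has made at the transition state of the 2-chlorophenyl member, 39%, is larger than that at the transition state of the difluoromethyl member, 30%.

Which of the two new bonds has come further in the difluoromethyl member? At the transition state of the difluoromethyl member, C8-C4 is further along than C5-O6.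

How evenly do the two new bonds change? The synchronicity at the transition state of the 2-chlorophenyl member, 0.92, is larger than that at the transition state of the difluoromethyl member, 0.79.

Where does the step end? The products are `C[C@@H]1C=CC[C@@H](C(F)F)O1` and `C[C@@H]1C=CC[C@@H](c2ccccc2Cl)O1`, and the reaction energy in electronic energy between the separate, relaxed molecules of the two sides at ωB97M-V/def2-TZVP//B3LYP-D3(BJ)/def2-SVP in the gas phase for the difluoromethyl member, -34.2 kcal/mol, is lower than that for the 2-chlorophenyl member, -26.8 kcal/mol.

How do the barriers stand at the level of the geometries? There, the barrier in electronic energy above the separated molecules at B3LYP-D3(BJ)/def2-SVP in the gas phase for the 2-chlorophenyl member, 17.1 kcal/mol, is higher than that for the difluoromethyl member, 10.0 kcal/mol.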